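Start with the drawing and with the groups on the atoms that react: `C1C[C:2]([CH3:3])=[C:9]([N-:8][N+:5]#[C:1]C2CC2)C1>>C1C[C:2](=[CH2:3])/[C:9](=[N:8]\[N:5]=[CH:1]\C2CC2)C1`. On the left, the methyl carbon C3 sits on the ring carbon C2, and C1 carries a cyclopropyl group and stands at the end of a side chain on the ring carbon C9. The step drawn here, read from left to right, is a [1,6] shift of hydrogen from a methyl group, cis to the dipole on the far carbon of the vinyl group, to the nitrile carbon of an N-vinyl nitrile imine, giving an azine. This shift is one of two rival steps of this nitrile imine, and this calculation does not show it to beat the other, ring closure to a 4H-pyrazole.

The reactant's carbon ring has five members and holds one double bond. That double bond is C2-C9, which has a methyl group at one end and the nitrogen side chain at the other. In that side chain N8 bears a formal minus charge, N5 bears a formal plus charge, and N5-C1 is drawn as a triple bond. The product is a neutral azine, in which neither nitrogen carries a formal charge. Only one atom changes partners: H3-C3 breaks and H3-C1 forms, six atoms along the chain C3, C2, C9, N8, N5, C1. C3 keeps two hydrogens, and C3-C2 rises to a double bond, which gives the ring a methylene end. C2-C9 drops to a single bond. C9-N8 rises to a double bond. N5-C1 is drawn as a double bond on the product side, and C1 now bears the former H3 beside its cyclopropyl group.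

Everything here is at B3LYP-D3(BJ)/def2-SVP in the gas phase, the geometries and harmonic frequencies too; both reaction energies are taken between the reactant and the product, each at its lowest located minimum, the reactant side's energy being taken off the product side's; the class is one in which one molecule becomes another. A correction of +0.3 kcal/mol leads from this step's reaction energy of -19.1 kcal/mol in electronic energy to -18.8 kcal/mol with zero-point energy. The correction is a change in zero-point energy, the energy that every vibration keeps even at absolute zero: as many molecules leave as entered, and what changes is how stiff the vibrations are. Class aside, over 17,607 computed steps in which one molecule becomes another, none larger than 26 non-hydrogen atoms, 0.0 kcal/mol is the median correction, and from -0.9 kcal/mol to +1.9 kcal/mol lie four in five; for a step whose class is not counted, that gives the rule by the count of molecules: the electronic reaction energy as it stands, margin 1.9 kcal/mol. For the 99 steps counted in this class alone the correction has a median of +0.7 kcal/mol and spans +0.3 kcal/mol to +1.0 kcal/mol in four cases of five; this step lies at the lower end of that range. The class's own rule puts the reaction energy with zero-point energy of a further step of the class at its electronic reaction energy plus 0.7 kcal/mol, margin 0.4 kcal/mol, that range's farthest reach from its median, which covers at least four in five of the counted steps; neither margin says how accurate a reaction energy is at this level: each measures the spread of the correction; the class's margin, 0.4 kcal/mol, is more than half of its median correction's 0.7 kcal/mol: the class's rule tells the sign of the correction rather than its size. Worked on this step, the rule by the count of molecules keeps -19.1 kcal/mol; the calculation has -18.8 kcal/mol; the two lie 0.3 kcal/mol apart, inside the count's margin of 1.9 kcal/mol. The class's rule yields -19.1 kcal/mol plus 0.7 kcal/mol, that is -18.4 kcal/mol, and leaves 0.4 kcal/mol to the computed -18.8 kcal/mol: inside the class's margin of 0.4 kcal/mol; here the rule by the count of molecules comes nearer.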